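`C[Si](C)(C)[C:1]1=[C:5](C(F)(F)F)[N:8](C)[C:3](=[O:7])[C:4]1=O>>C[Si](C)(C)[C:1](=[C:4]=O)/[C:5](C(F)(F)F)=[N:8]/C.[C-:3]#[O+:7]`

`CC(=O)N(C)[C:1]1=[C:5](C(F)(F)F)[N:8](C)[C:3](=[O:7])[C:4]1=O>>CC(=O)N(C)[C:1](/[C:5](C(F)(F)F)=[N:8]/C)=[C:4]=O.[C-:3]#[O+:7]`

The pair shown is made of two reactions of a single class: each time, from left to right as drawn, a loss of carbon monoxide from a pyrrole-2,3-dione to an imidoylketene.

Single change between the two structures: the group on C1. The trimethylsilyl member has a trimethylsilyl group there, bonded through silicon; the acetyl(methyl)amino member has an acetyl(methyl)amino group, bonded through its nitrogen. Each left-hand side is one molecule with a five-membered ring. In that ring, C1 is double-bonded to C5, C5 is bonded to N8, N8 to C3, C3 to C4, and C4 closes back onto C1. C3 and C4 are both carbonyl carbons, with O7 on C3. Each right-hand side is two molecules with no ring: carbon monoxide, made of C3 and O7, and an open chain carrying a ketene end and an imine. Two bonds are gone: N8-C3 breaks and C3-C4 breaks. N8-C5 rises to a double bond, which is the imine. C4-C1 rises to a double bond, which is part of the ketene. C3-O7 rises to a triple bond. C1-C5 drops to a single bond. On the left-hand side the changed group sits directly on C1, an atom whose bonds change, and next to C4 and C5. On the right-hand side it is on C1 again, now the ketene carbon bonded to C5.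

The same structures, those optimised at B3LYP-D3(BJ)/def2-SVP, are used at both levels; the four reaction energies are electronic energies, computed for the gas phase; for both members the reaction energy is taken between the separate, relaxed molecules of the two sides, right-hand side less left-hand side; lower means more negative or less positive, and a lower member is named only where the two differ by more than 1.0 kcal/mol.

At M06-2X/def2-TZVP the reaction energy of the trimethylsilyl member is 20.3 kcal/mol and that of the acetyl(methyl)amino member 30.0 kcal/mol: a difference of 9.7 kcal/mol, and the trimethylsilyl member lies lower.

At ωB97M-V/def2-TZVP the trimethylsilyl member shows a reaction energy of 21.5 kcal/mol, the acetyl(methyl)amino member one of 30.1 kcal/mol; the two differ by 8.6 kcal/mol, with the trimethylsilyl member the lower.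

The difference, the acetyl(methyl)amino member's reaction energy less the trimethylsilyl member's, is itself a reaction energy: that of a formal exchange, the acetyl(methyl)amino member's reaction run forwards and the trimethylsilyl member's run backwards.

Between M06-2X/def2-TZVP and ωB97M-V/def2-TZVP the shifts in reaction energy are +1.2 kcal/mol for the trimethylsilyl member, +0.1 kcal/mol for the acetyl(methyl)amino member; with its sign, the difference is +9.7 kcal/mol before and +8.6 kcal/mol after the change, 1.1 kcal/mol apart.

The count for this class covers 252 pairs built from 158 reactions: this change of level shifts a reaction energy by 0.3 kcal/mol and the difference within a pair by 0.3 kcal/mol, median sizes; in eight pairs out of ten the difference changes by at most 0.6 kcal/mol; a lower member can be named at M06-2X/def2-TZVP in 190 pairs: at ωB97M-V/def2-TZVP the same member is lower in 181, the other in none, and the call is too close in 9; this pair is one of the pairs counted for the class.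

For one more pair from the class, estimate the difference at ωB97M-V/def2-TZVP by the one at M06-2X/def2-TZVP; eight times out of ten the two lie within 0.6 kcal/mol; the ranking is kept in 181 of 190 ranked pairs; for a single reaction energy the median shift, 0.3 kcal/mol, is not above the 0.3 kcal/mol by which a difference changes; agreement between the two settings is counted; the accuracy of either level is a separate matter.

In this pair the difference changes by 1.1 kcal/mol, outside the rule's 0.6 kcal/mol; the trimethylsilyl member stays the lower member, at M06-2X/def2-TZVP and at ωB97M-V/def2-TZVP.

How often such an estimate holds was counted on some computed cases of the class; for further cases it may hold less often.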